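On seeing `C=[C:4]=[CH:2][C:3](C)(C)[C:9](C)=O` beside `C=[C:4]1[C@@H:2]([C:9](C)=O)[C:3]1(C)C`, the forecaster pictured an acyl shift joined to a ring closure. As drawn, the acetyl carbon C9 leaves the quaternary carbon C3 and is taken up by the allene carbon C2, and C3 is then joined to the central allene carbon C4. The bond C3-C9 breaks, while C9-C2 forms and C3-C4 closes the three-membered ring of the product, which carries an exocyclic methylene group. The labelled reaction is `C=[C:4]=[CH:2][C:3](C)(C)[C:9](C)=O>>C=[C:4]1[C@@H:2]([C:9](C)=O)[C:3]1(C)C`.

The forecaster reasoned that the migrating carbon would sit bridged between its old and its new partner at the saddle point. It expected the old bond to be stretched and the new one partly made, and it guessed that the bridge would be close to symmetric. The forecaster thought that the carbonyl group could take up electron density during the shift, so that an acetyl group should migrate more readily than a plain alkyl group. The forecaster argued that the two methyl groups on C3 would help to steady a developing electron deficiency there. Against this, the forecaster judged that cleaving a carbon-carbon single bond unassisted should be costly, and it expected a barrier of the kind met in thermal acyl migrations. The forecaster also assumed that exchanging an allene for a small ring with an exocyclic double bond should make the step roughly thermoneutral or energy-consuming. From this the forecaster concluded that the transition state would be late, with its character set by the product.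

The geometry comes next. In the optimised saddle point the reacting atoms form a ring of four atoms. For the bond that receives the acetyl group, the calculation finds C9-C2 at 1.58 Å at the transition state, against C9-C2 at 1.50 Å at the product end of the path. The blind forecast of 2.10 Å for C9-C2 at the transition state was 0.52 Å too long. The bond that gives the acetyl group up starts as C3-C9 at 1.55 Å at the reactant end of the path, and the saddle point has C3-C9 at 1.72 Å at the transition state. On this second distance, the forecast of 2.05 Å for C3-C9 was 0.33 Å too long. The ring-closing contact appears as C3-C4 at 2.14 Å.

How far each bond has come is a matter of bond orders; by bond order is meant the Wiberg bond order in the IAO basis, by charge the IAO charge, at B3LYP-D3(BJ)/def2-SVP. Here C9-C2 has made 76% of its change in bond order at the transition state, whereas C3-C9 has made 34% of its change in bond order. For the ring closure, C3-C4 has made 39% of its change in bond order, and the three forming and breaking bonds have made 50% of their change in bond order on average. As to where the saddle point lies on the path, the blind forecast that the transition state would be late does not hold: the saddle point is central.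

The energies remain. Throughout, the level is ωB97M-V/def2-TZVP//B3LYP-D3(BJ)/def2-SVP in the gas phase and the energies are given in electronic energy, unless something else is named; a barrier is counted from the minimum at the reactant end of the path. The two ends of the path are separated by a reaction energy of 0.9 kcal/mol in electronic energy between the minima at the two ends of the path at ωB97M-V/def2-TZVP//B3LYP-D3(BJ)/def2-SVP in the gas phase. Between them the computed profile shows a barrier in electronic energy above the minimum at the reactant end of the path at ωB97M-V/def2-TZVP//B3LYP-D3(BJ)/def2-SVP in the gas phase that comes to 78.0 kcal/mol. The blind forecast of 38.0 kcal/mol for the barrier in electronic energy above the minimum at the reactant end of the path at ωB97M-V/def2-TZVP//B3LYP-D3(BJ)/def2-SVP in the gas phase was 40.0 kcal/mol too low.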